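In the reactant, `COC(=O)[C:1](=[O:8])[CH2:2][Si:5](C)(C)C`, a trimethylsilyl group sits on the methylene carbon C2, and C2 is bonded to the ketone carbon C1, which is doubly bonded to O8. The other substituent on C1 is a methyl ester group, and the molecule is an alpha-keto ester. The product, `COC(=O)[C:1]([O:8][Si:5](C)(C)C)=[CH2:2]`, is a silyl enol ether: the trimethylsilyl group stands on O8, O8 is singly bonded to C1, and C1 is doubly bonded to C2, a terminal methylene end with two hydrogens. The two molecules are isomers. The step drawn here, read from left to right, is a 1,3-shift of a silyl group from carbon to oxygen. Si5, with its three methyl groups, passes from C2 to O8. The Si5-O8 bond is new on the product side, and the Si5-C2 bond is gone. C1-O8 drops to a single bond, and C2-C1 rises to a double bond. In the product, C1 is an alkene carbon bearing the ester group and the silyloxy oxygen on one and the same atom. O8 has one bonded partner in the reactant, C1, and two in the product, C1 and Si5. Si5 has four carbon neighbours in the reactant; in the product it has three carbon neighbours and O8. The geometries come from B3LYP-D3(BJ)/def2-SVP and stay the same at both levels; reaction energies are differences between the reactant and the product, each at its lowest located minimum; all energies are electronic energies in the gas phase. For this step the calculation gives a reaction energy of -13.5 kcal/mol at B3LYP-D3(BJ)/def2-SVP and of -13.9 kcal/mol at ωB97M-V/def2-TZVP: the reaction energy shifts by -0.4 kcal/mol. In this class, with 203 steps counted, the shift has a median of -1.8 kcal/mol, eight of ten from -2.6 kcal/mol to -0.4 kcal/mol; this step is among those counted and lies at the upper end of that span. For a further step of this class, the reaction energy at ωB97M-V/def2-TZVP is estimated as the one at B3LYP-D3(BJ)/def2-SVP less 1.8 kcal/mol, usually to within 1.4 kcal/mol (how far the span above reaches from its median); that margin is on the change of level alone. Worked on this step, -13.5 kcal/mol less 1.8 kcal/mol makes -15.3 kcal/mol; the value computed at ωB97M-V/def2-TZVP is -13.9 kcal/mol, 1.4 kcal/mol away, inside the margin.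

How often such an estimate holds was counted on some computed cases of the class; for further cases it may hold less often.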